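`C[c:9]1[n:5][n:1](C2OCCO2)[c:2](=O)[o:4]1`

C9-O4 and N1-C2 are the two bonds that have to break, and the labelled reaction carries them as drawn: `C[c:9]1[n:5][n:1](C2OCCO2)[c:2](=O)[o:4]1>>C[C:9]#[N+:5][N-:1]C1OCCO1.O=[C:2]=[O:4]`.

As drawn, from left to right, this step is a loss of carbon dioxide from a 1,3,4-oxadiazol-2(3H)-one to a nitrile imine.

What stands on the left? One molecule, built on a five-membered ring of C9, N5, N1, C2 and O4. C9 carries a methyl group. N1 carries a dioxolane ring, attached through the carbon between that ring's two oxygens. C2 carries a carbonyl oxygen outside the ring.

What stands on the right? Two separate molecules. One is the nitrile imine, an open chain with a formal positive charge on N5 and a formal negative charge on N1. The other is carbon dioxide, made up of C2, O4 and the carbonyl oxygen of the reactant.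

Which bonds are new? No two atoms that are apart on the left are bonded on the right, so the drawing shows no bond forming between new partners. The change lies in bonds already present. C2-O4 rises to a double bond. C9-N5 is double in the ring as drawn and triple in the nitrile imine.

Where does the ring come apart? At two places, which leave C9, N5 and N1 in one fragment and C2 and O4 in the other.

Throughout this class one molecule becomes two; both reaction energies are taken between the separate, relaxed molecules of the two sides, the reactant side's energy being taken off the product side's; the level is B3LYP-D3(BJ)/def2-SVP in the gas phase, for geometries and harmonic frequencies too; 298.15 K, every species an ideal gas at 1 atm. This step's reaction energy: 47.6 kcal/mol in electronic energy, 30.2 kcal/mol in free energy; the correction is -17.4 kcal/mol. The entropy term alone comes to -14.8 kcal/mol: two molecules move and turn freely where one did, and what was vibration is now free motion; the rest of the correction, -2.6 kcal/mol, is zero-point energy and thermal enthalpy. Whatever the class, over 8,144 computed steps in which one molecule becomes two, the largest with 24 non-hydrogen atoms, around a median of -15.1 kcal/mol, four in five of the corrections lie from -17.1 kcal/mol to -13.3 kcal/mol; for a similar step of a class not counted here: take 15.1 kcal/mol off its electronic reaction energy; margin 2.0 kcal/mol. The margin is too narrow for some kinds of splitting, though, which take off about 18 kcal/mol. Within the class, over 111 counted steps, the correction has its median at -16.4 kcal/mol; -16.9 kcal/mol to -15.7 kcal/mol holds four of five; the step told here stands under that range. The reaction energy in free energy of a further step of this class is estimated by its electronic reaction energy less 16.4 kcal/mol, the margin being 0.7 kcal/mol (how far that range reaches from its median); the two margins come from how far the corrections scatter; the error of the level itself is in neither. Here the rule by the count of molecules yields 32.5 kcal/mol and the calculation 30.2 kcal/mol: a gap of 2.3 kcal/mol, outside that rule's margin of 2.0 kcal/mol. The class's rule on this step: 47.6 kcal/mol less 16.4 kcal/mol gives 31.2 kcal/mol, 1.0 kcal/mol from the computed 30.2 kcal/mol, outside the class's margin of 0.7 kcal/mol; on this step the class's rule is the closer of the two.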